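In `CCO[C@@H:5](C)[C:8](=O)[N:1]=[N+:6]=[N-:7]>>CCO[C@@H:5](C)[N:1]=[C:8]=O.[N:6]#[N:7]`, one bond has to be made and two have to be broken: C5-N1 forms, while C5-C8 and N1-N6 break. The reactant, `CCO[C@@H:5](C)[C:8](=O)[N:1]=[N+:6]=[N-:7]`, is an acyl azide. Its carbonyl carbon C8 is double-bonded to oxygen and single-bonded to two further atoms, C5 and the azide nitrogen N1. C5 is a stereocentre: besides C8 it bears a hydrogen, a methyl group and an ethoxy group. The azide chain runs from N1 through N6 to N7, with a double bond between each neighbouring pair; as drawn, N6 carries a formal positive charge and N7 a formal negative charge. Both products are drawn free of formal charges.

Counting the neighbours of N1 shows what the step asks of that atom. In the reactant it is bound to C8 and N6; in the product `CCO[C@@H:5](C)[N:1]=[C:8]=O` it is bound to C5 and C8. C5 thus exchanges one neighbour, C8, for another, N1, and its hydrogen, methyl group and ethoxy group stay attached as drawn. N6 parts from N1 and leaves with N7 as dinitrogen, `[N:6]#[N:7]`, so N6-N7 rises to a triple bond. C8 ends up with two double bonds, one to oxygen and one to N1, so C8-N1 rises to a double bond and the product is an isocyanate. The ethyl group on the ether oxygen and the methyl group on C5 are spectators. The step runs through one saddle point, with the acyl azide on one side and the isocyanate and dinitrogen on the other. What remains is the height of that saddle point.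

Energies are electronic, at B3LYP-D3(BJ)/def2-SVP; the barrier is counted from the minimum at the reactant end of the path; each number in a solvent rests on single points at the gas-phase geometries and is set against the gas phase; 0.5 kcal/mol or less counts as about the same. The calculation gives the rearrangement a barrier of 32.2 kcal/mol in the gas phase. For acetonitrile, the conductor-like model lowers the barrier by 1.3 kcal/mol; SMD lowers it by 0.7 kcal/mol. For toluene, the conductor-like model lowers the barrier by 0.7 kcal/mol; SMD lowers it by 0.2 kcal/mol: the second counts as about the same as in the gas phase. Of the two solvents in the conductor-like model, acetonitrile gives the lower barrier, by 0.6 kcal/mol. The charges are IAO charges. The labelled atoms are the stereocentre C5, the carbonyl carbon C8 and the three azide nitrogens N1, N6 and N7: C5-N1 forms, C5-C8 and N1-N6 break, C8-N1 rises to a double bond and N6-N7 rises to a triple bond. The labelled atoms bear 0.31 e less charge, whatever its sign, at the transition state than at the reactant end of the path. In every 100 steps computed alike whose labelled atoms bear over 0.10 e less charge, signs aside, at the transition state, acetonitrile in the conductor-like model lowers the barrier in 31, raises it in 32 and leaves it about the same in 37: this step belongs to the 31 with the lower barrier; in SMD acetonitrile lowers this step's barrier.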